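I start with what is drawn. The diene is `Br/[CH:4]=[CH:7]/[CH:5]=[CH2:6]`. It has four carbons in a row: C4, C7, C5, C6. C4 carries a bromine and one hydrogen. C6 is a plain methylene end. The alkene is `N#C/[CH:8]=[CH:1]\C#N`. Its two carbons are C8 and C1. Each carries a cyano group and one hydrogen, and the two cyano groups are drawn on the same side of the double bond.

Now I ask which bonds must change. C6-C8 forms. C4-C1 forms. That joins the two ends of the diene to the two carbons of the alkene, so a six-membered carbon ring closes. Inside the old diene, C6-C5 drops to a single bond and C7-C4 drops to a single bond. C5-C7 rises to a double bond. C8-C1 drops to a single bond.

Where is the fork? The bonds are the same on both paths. The paths differ by name and by product. The exo path ends in `N#C[C@H]1[C@H](Br)C=CC[C@H]1C#N`. The endo path ends in `N#C[C@@H]1[C@H](Br)C=CC[C@@H]1C#N`. At each transition state the reacting atoms form a ring of six atoms.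

Before I look at any number, I note what one would expect from the structures alone. The forecaster reasoned that the cyano groups are slender rods, and it reasoned that placing them near the inner diene carbons would cost little. The forecaster thought that the bromine on C4 would not discriminate between the two arrangements. It reasoned that a stabilizing contact between the cyano carbons and the inner carbons of the diene should help the endo arrangement, and that closer packing should help it too. The forecaster judged that the relief offered by the exo arrangement would be minor. The forecaster expected that the endo path would have the lower barrier.

Now I need energies, and I fix the convention once: what follows is electronic energy at ωB97M-V/def2-TZVP on geometries from B3LYP-D3(BJ)/def2-SVP in the gas phase wherever nothing else is named, with each barrier counted from the separated molecules. On the two barriers, the blind forecast that the endo path would have the lower barrier does not hold: the barrier in electronic energy above the separated molecules at ωB97M-V/def2-TZVP//B3LYP-D3(BJ)/def2-SVP in the gas phase on the endo path, 18.1 kcal/mol, and that on the exo path, 18.5 kcal/mol, are about the same.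

I want the gap stated by itself. In the calculation, the barrier in electronic energy above the separated molecules at ωB97M-V/def2-TZVP//B3LYP-D3(BJ)/def2-SVP in the gas phase of the exo path and that of the endo path lie 0.4 kcal/mol apart, which counts as about the same.

Next I ask what the transition states look like. I need a word on the quantities: the charges are IAO charges and the bond orders are of Wiberg's kind, in the IAO basis, at B3LYP-D3(BJ)/def2-SVP. On position along the path, the transition state is early in both paths. I set the two saddle points side by side, and the computed result is that the two paths are about the same in the share of its change in bond order that C6-C8 has made, the share of its change in bond order that C4-C1 has made, the charge on C6, the charge on C4, the charge on C8 and the charge on C1, all at the transition state.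

What about the geometry's own level? I take the exo path first. It has a barrier of 12.5 kcal/mol in electronic energy above the separated molecules at B3LYP-D3(BJ)/def2-SVP in the gas phase on the exo path. Then the endo path. It has a barrier of 12.3 kcal/mol in electronic energy above the separated molecules at B3LYP-D3(BJ)/def2-SVP in the gas phase on the endo path. Set side by side, the barrier in electronic energy above the separated molecules at B3LYP-D3(BJ)/def2-SVP in the gas phase on the endo path, 12.3 kcal/mol, and that on the exo path, 12.5 kcal/mol, are about the same.

The products are the one place left to look. The exo path comes to a reaction energy of -49.5 kcal/mol in electronic energy between the separate, relaxed molecules of the two sides at ωB97M-V/def2-TZVP//B3LYP-D3(BJ)/def2-SVP in the gas phase on the exo path. The endo path comes to a reaction energy of -47.1 kcal/mol in electronic energy between the separate, relaxed molecules of the two sides at ωB97M-V/def2-TZVP//B3LYP-D3(BJ)/def2-SVP in the gas phase on the endo path. For the two products, the reaction energy in electronic energy between the separate, relaxed molecules of the two sides at ωB97M-V/def2-TZVP//B3LYP-D3(BJ)/def2-SVP in the gas phase on the endo path, -47.1 kcal/mol, is higher than that on the exo path, -49.5 kcal/mol.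

I return to the barriers and commit to the verdict: the endo path and the exo path lie too close to name a winner.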